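Notes on one swapped group. The methylthio member as drawn: `COC(=O)[N-:9]/[N+:7](C)=[N:5]/C.CS[C:3]#[CH:1]>>COC(=O)[N:9]1[N:7](C)[N:5](C)[C:3](SC)=[CH:1]1`. The trifluoromethyl member has the partner `[CH:1]#[C:3]C(F)(F)F` in place of `[CH:1]#[C:3]SC`, and both members share `C/[N:5]=[N+:7](\C)[N-:9]C(=O)OC`. In that shared molecule N9 carries the ester group and a formal minus charge, N7 carries a methyl and a formal plus charge, and N5 carries a methyl. On the other partner a triple bond joins C3 and C1, C1 bears a hydrogen, and C3 bears the varied group. N5-C3 and N9-C1 are new bonds, so a five-membered ring closes. The one change therefore sits directly on an atom that takes a new bond.

Before any number, here is what one would expect from these structures. The forecaster reasoned that the dipole would be rich in electrons at N9 and that the main interaction would be donation from it into the empty orbital of the triple bond. The forecaster expected the trifluoromethyl group to lower that orbital and to make C1 the electrophilic end, the carbon that N9 would attack. To the forecaster, electronics and regiochemistry would then be matched. The methylthio group was thought to do the opposite. Its sulfur lone pair would raise the orbitals of the triple bond and weaken the donation, and C3 would become the preferred site of nucleophilic attack, against the bond that N9 would have to make to C1. The forecaster concluded that the trifluoromethyl member would have the lower barrier, and it guessed a figure for the gap.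

Unless something else is named, an energy here is an electronic energy at ωB97M-V/def2-TZVP on geometries from B3LYP-D3(BJ)/def2-SVP in the gas phase, and a barrier is counted from the separated molecules. The blind forecast that the trifluoromethyl member would have the lower barrier holds: the barrier in electronic energy above the separated molecules at ωB97M-V/def2-TZVP//B3LYP-D3(BJ)/def2-SVP in the gas phase for the trifluoromethyl member, 6.0 kcal/mol, is lower than that for the methylthio member, 9.5 kcal/mol. On the size of the gap, the blind forecast of 3.5 kcal/mol for the gap by which the trifluoromethyl member would lie below the other, both barriers taken in electronic energy above the separated molecules at ωB97M-V/def2-TZVP//B3LYP-D3(BJ)/def2-SVP in the gas phase, came out exactly right, which counts as a hit. Taken from one member to the other, the barrier in electronic energy above the separated molecules at ωB97M-V/def2-TZVP//B3LYP-D3(BJ)/def2-SVP in the gas phase of the methylthio member lies 3.5 kcal/mol above that of the trifluoromethyl member.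

Now each transition state. The charges are IAO charges and the bond orders are of Wiberg's kind, in the IAO basis, at B3LYP-D3(BJ)/def2-SVP. The varied group stands on C3. The bond to ask about next is N5-C3. How long is it in each member? N5-C3 at the transition state of the methylthio member, 2.26 Å, is longer than that bond at the transition state of the trifluoromethyl member, 2.22 Å. Then the other new bond and the nitrogens: the two members are about the same in the N9-C1 distance, the charge on N5 and the charge on N9, all at the transition state. Inside each member the two new bonds compare like this: N5-C3 at the transition state of the methylthio member, 2.26 Å, is longer than N9-C1, 2.11 Å, and N5-C3 at the transition state of the trifluoromethyl member, 2.22 Å, is longer than N9-C1, 2.12 Å. As for position on the path, the transition state is early in both members.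

What about the atom carrying the group? The charge on C3 at the transition state of the methylthio member, -0.23 e, is more negative than that at the transition state of the trifluoromethyl member, -0.13 e. At the far end of the step, the reaction energy in electronic energy between the separate, relaxed molecules of the two sides at ωB97M-V/def2-TZVP//B3LYP-D3(BJ)/def2-SVP in the gas phase for the methylthio member, -64.6 kcal/mol, is higher than that for the trifluoromethyl member, -68.9 kcal/mol. For comparison, the barrier in electronic energy above the separated molecules at B3LYP-D3(BJ)/def2-SVP in the gas phase for the trifluoromethyl member, 0.7 kcal/mol, is lower than that for the methylthio member, 4.4 kcal/mol.

That leaves the terminal carbon. At C1, the charge on C1 at the transition state of the trifluoromethyl member, -0.12 e, is more positive than that at the transition state of the methylthio member, -0.21 e. Does the charge on C1 at the transition state go along with the barrier in this pair?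

In this pair the lower barrier in electronic energy above the separated molecules at ωB97M-V/def2-TZVP//B3LYP-D3(BJ)/def2-SVP in the gas phase goes with the less negative charge on C1 at the transition state.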